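In the step drawn as `O/[N:4]=[CH:6]/O.C/[CH:2]=[CH:9]\C>>C[CH:2]1[CH:9](C)[N:4](O)[CH:6]1O`, a hydroxyl group sits on each end of the carbon-nitrogen double bond of one molecule, and a methyl group sits on each end of the carbon-carbon double bond of the other. A carbon-carbon bond forms, a carbon-nitrogen bond forms, a carbon-carbon double bond becomes a single bond and a carbon-nitrogen double bond becomes a single bond: this step and the other members of its class, steps that start from two molecules, taken from a public data set and computed anew, share this pattern of bonds. Of a structure only the changing bonds, and which of them have an atom in common, decide on membership; 10 non-hydrogen atoms is the largest member's size.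

The molecule `O/[N:4]=[CH:6]/O` is an open chain of four non-hydrogen atoms: an oxygen, C6, N4 and a second oxygen. C6 carries one hydroxyl group and one hydrogen, and N4 carries one hydroxyl group. As drawn, the two hydroxyl groups stand trans across C6-N4. The other molecule, `C/[CH:2]=[CH:9]\C`, is a chain of four carbons with its double bond at the centre. C2 and C9 each carry one methyl group and one hydrogen, and the two methyl groups stand cis across C9-C2. Neither molecule has a ring or a formal charge.

The two molecules join at both ends of each double bond. C2-C6 forms between two carbons, and C9-N4 forms between a carbon and the nitrogen. In the same step, C9-C2 drops to a single bond and C6-N4 drops to a single bond. At the saddle point the reacting atoms form a ring of four atoms. New in the product is a ring of three carbons and one nitrogen, in which N4 bears a hydroxyl group and two ring carbons, C6 bears a hydroxyl group and a hydrogen, and C2 and C9 each bear a methyl group and a hydrogen.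

Geometries from B3LYP-D3(BJ)/def2-SVP; on them electronic energies in the gas phase, barriers from the separated molecules. This step's barrier reads 62.4 kcal/mol at B3LYP-D3(BJ)/def2-SVP and 64.6 kcal/mol at ωB97M-V/def2-TZVP, a move by +2.2 kcal/mol. The class's own record, 85 steps computed alike: a median move of +2.7 kcal/mol, eight of ten from +1.2 kcal/mol to +4.6 kcal/mol: this step lies inside that span. For a next step computed alike expect the barrier at ωB97M-V/def2-TZVP within 1.9 kcal/mol of its barrier at B3LYP-D3(BJ)/def2-SVP plus the class's median: eight of ten or more of the counted steps lay inside. Left as it stands, this step's 62.4 kcal/mol at B3LYP-D3(BJ)/def2-SVP lies 2.2 kcal/mol from its barrier at ωB97M-V/def2-TZVP; the class's median added gives a sum of 65.1 kcal/mol, 0.5 kcal/mol away: within the allowance. This step is one of the 85 steps counted.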